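Begin with what the drawing of `C#C[CH2:1][N:9]=[C:2](C)[CH3:3]` allows anyone to say. C1 is a methylene carbon that carries H1, with an ethynyl group on one side and N9 on the other. N9 is doubly bonded to C2, and C2 bears two methyl groups, one of them C3. The products are `C#C[CH:1]=[N+:9]=[C-:2]C` and methane, `[CH4:3]`.

What has to happen to get there? C3-C2 breaks, and the methyl group leaves C2. C1-H1 breaks, and the hydrogen leaves the methylene carbon. C3-H1 forms, and this new bond makes the methane. C1-N9, drawn single in the reactant, rises to a double bond in the product, where N9 is drawn with a positive formal charge and C2 with a negative one. All of this is written as a single step.

A sceptic then asks how high the saddle point of such a step lies, and at once a second thing: high according to which calculation? A convention is needed before any energy is quoted: what follows is electronic energy at B3LYP-D3(BJ)/def2-SVP in the gas phase wherever nothing else is named, with each barrier counted from the minimum at the reactant end of the path. The saddle point and the minima on both sides of it were optimised at B3LYP-D3(BJ)/def2-SVP, and every other level named below is a single point on those structures.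

How high is the barrier at the geometry's own level and at the two others? Computed on these structures, the barrier in electronic energy above the minimum at the reactant end of the path in the gas phase, always with the saddle point and the minima on both sides as optimised at B3LYP-D3(BJ)/def2-SVP, comes to 80.0 kcal/mol at B3LYP-D3(BJ)/def2-SVP, 79.2 kcal/mol at B3LYP/def2-SVP and 88.0 kcal/mol at ωB97M-V/def2-TZVP.

What does leaving out the dispersion correction do to this number? As for that change, going from B3LYP-D3(BJ)/def2-SVP to B3LYP/def2-SVP//B3LYP-D3(BJ)/def2-SVP, in electronic energy in the gas phase, moves the barrier, counted from the minimum at the reactant end of the path, by 0.8 kcal/mol, which counts as about the same.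

And what of the remaining level? Here going from B3LYP-D3(BJ)/def2-SVP to ωB97M-V/def2-TZVP//B3LYP-D3(BJ)/def2-SVP, in electronic energy in the gas phase, raises the barrier, counted from the minimum at the reactant end of the path, by 8.0 kcal/mol.

How does the energy between the two ends of the path come out? At the geometry's own level the calculation finds a reaction energy of 36.8 kcal/mol in electronic energy between the minima at the two ends of the path at B3LYP-D3(BJ)/def2-SVP in the gas phase. The single point with the same basis set yields a reaction energy of 34.3 kcal/mol in electronic energy between the minima at the two ends of the path at B3LYP/def2-SVP//B3LYP-D3(BJ)/def2-SVP in the gas phase. The remaining single point has a reaction energy of 46.1 kcal/mol in electronic energy between the minima at the two ends of the path at ωB97M-V/def2-TZVP//B3LYP-D3(BJ)/def2-SVP in the gas phase.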